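`[CH2:3]=[N+:5]=[N-:9].CCOC(=O)C[C:1]#[CH:6]>>CCOC(=O)C[C:1]1=[CH:6][CH2:3][N:5]=[N:9]1`

`CC(=O)[CH:3]=[N+:5]=[N-:9].CCOC(=O)C[C:1]#[CH:6]>>CCOC(=O)C[C:1]1=[CH:6][C@@H:3](C(C)=O)[N:5]=[N:9]1`

The two reactions drawn here belong to one class: read from left to right, each is a 1,3-dipolar cycloaddition of a diazo compound to an alkyne.

The single change between the two structures stands on C3, the carbon of the diazo group: the hydrogen member is diazomethane, with two hydrogens on C3, and the acetyl member is diazoacetone, where an acetyl group replaces one of those hydrogens. Each diazo compound holds a chain of three atoms, C3, N5 and N9, with a formal positive charge on N5 and a formal negative charge on N9. The partner in both members is one terminal alkyne: C6 carries hydrogen, and C1 carries a methylene group linked to an ethyl ester. Two bonds form in each reaction, C3-C6 and N9-C1, and as drawn none breaks. C3-N5 drops to a single bond. C6-C1, a triple bond in the alkyne, is a double bond in the product. The acetyl group sits directly on C3, an atom that gains a bond, and its carbonyl carbon stays outside the ring. Each product is a neutral five-membered ring of C1, C6, C3, N5 and N9, with a double bond between N5 and N9; C3 is a methylene carbon in the hydrogen member's product and a stereocentre bearing the acetyl group in the acetyl member's.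

At 1.0 kcal/mol or less a gap counts as too close to call; the geometries come from B3LYP-D3(BJ)/def2-SVP for both kinds of energy, the harmonic frequencies from the same level; all barriers here come from one level, B3LYP-D3(BJ)/def2-SVP, in the gas phase; for either member a barrier is the height above the separated molecules; to get the zero-point-corrected energy, the harmonic vibrations' zero-point energy is added to the electronic energy.

For the hydrogen member the barrier in electronic energy is 12.9 kcal/mol, for the acetyl member it is 11.2 kcal/mol, a gap of 1.7 kcal/mol with the acetyl member as the lower.

The barriers in the zero-point-corrected energy are 14.5 kcal/mol for the hydrogen member and 12.5 kcal/mol for the acetyl member; between the two lies a gap of 2.0 kcal/mol, the acetyl member being the lower.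

The hydrogen member's barrier moves by +1.6 kcal/mol from electronic energy to the zero-point-corrected energy, the acetyl member's by +1.3 kcal/mol; taken as the acetyl member's barrier less the hydrogen member's, the gap is -1.7 kcal/mol in electronic energy and -2.0 kcal/mol in the zero-point-corrected energy, a move of 0.3 kcal/mol.

Among 327 counted pairs that 313 reactions of the class form, the sizes of the moves have these medians: 1.1 kcal/mol for a barrier, 0.2 kcal/mol for a gap; for eight of ten gaps the move is 0.3 kcal/mol or less; 226 of the pairs have a gap that is called in electronic energy: in the zero-point-corrected energy the order is kept in 219 of these, turned round in none and too close to call in 7; this pair is among those counted.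

Should a further pair of this class come up, what the gap is in electronic energy serves as the estimate in the zero-point-corrected energy, and 0.3 kcal/mol is what eight of ten keep within; against a gap's 0.2 kcal/mol, a barrier's own median move is 1.1 kcal/mol: twice as much or more; these numbers are on the change of the kind of energy alone, not on how true the harmonic treatment is.

With 0.3 kcal/mol, the move of this pair's gap lies within the 0.3 kcal/mol that eight of ten keep; and the order stands: the lower barrier is the acetyl member's in electronic energy and in the zero-point-corrected energy.

How often such an estimate holds was counted on some computed cases of the class; for further cases it may hold less often.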